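`C[S:8]CC1CC1.CCC[CH2:3][Br:9]`

This case concerns one step between two small molecules, and much of it can be read from the drawing. The sulfur S8 is bonded to two carbons: one belongs to a methyl group, the other is the methylene of a cyclopropylmethyl group. The cyclopropylmethyl group contains a three-membered ring. On the other partner, C3 is the methylene end of an unbranched chain of four carbons, and it carries the bromine Br9; the remaining neighbours of C3 are two hydrogens and the next carbon of the chain. The reaction as drawn is `C[S:8]CC1CC1.CCC[CH2:3][Br:9]>>CCC[CH2:3][S@@+:8](C)CC1CC1.[Br-:9]`. As drawn, from left to right, this step is a bimolecular alkylation of a sulfide by an alkyl halide to a sulfonium salt.

Two bonds change, and the labels name them: S8-C3 forms and C3-Br9 breaks. C3 is the one atom common to both. The methyl group, the cyclopropylmethyl group and the rest of the chain appear unchanged on both sides of the arrow. Both partners are neutral as drawn; on the right, S8 bears three carbon groups and a formal positive charge, and Br9 stands alone with a formal negative charge. The drawing stops there. It leaves open where along the path the transition state lies, how high that point stands, and how the two changing bonds look at it. Those matters belong to the calculation, and this discussion keeps to what it supplies. What follows is electronic energy at B3LYP-D3(BJ)/ma-def2-SVP (with p functions on hydrogen) in a conductor-like polarizable continuum model of acetonitrile wherever nothing else is named, with each barrier counted from the complex of the two partners; the geometries were optimised in that medium too. The charges are IAO charges and the bond orders are of Wiberg's kind, in the IAO basis.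

Where does the transition state lie? The transition state comes at 47% of the stretch of the path in which the bonds change. How far have the bond changes come there? Judged by how far the bond changes have come at the transition state, 46% on average (under 40% early, over 60% late), the transition state is central; the per cent of the stretch says where it lies on the way, which is another measure. The atoms to look at on either side of C3 are S8 and Br9: at 47% of the stretch of the path in which the bonds change the electronic energy at B3LYP-D3(BJ)/ma-def2-SVP (with p functions on hydrogen) in a conductor-like polarizable continuum model of acetonitrile is 15.7 kcal/mol above the complex of the two partners, with S8-C3 at 2.54 Å (bond order 0.36), C3-Br9 at 2.56 Å (0.43).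

How high is the barrier at the two levels of theory? The calculation gives a barrier of 15.7 kcal/mol in electronic energy above the complex of the two partners at B3LYP-D3(BJ)/ma-def2-SVP (with p functions on hydrogen) in a conductor-like polarizable continuum model of acetonitrile. Beside it stands a barrier of 20.8 kcal/mol in electronic energy above the complex of the two partners at ωB97M-V/def2-TZVP//B3LYP-D3(BJ)/ma-def2-SVP (with p functions on hydrogen) in a conductor-like polarizable continuum model of acetonitrile. The path runs in one stage.

Toward the right-hand side of the path, the bonds to look at are again S8-C3 and C3-Br9: at 98% of the stretch of the path in which the bonds change the electronic energy at B3LYP-D3(BJ)/ma-def2-SVP (with p functions on hydrogen) in a conductor-like polarizable continuum model of acetonitrile is 1.0 kcal/mol above the complex of the two partners, with S8-C3 at 1.98 Å (bond order 0.88), C3-Br9 at 3.04 Å (0.04). The point at 98% of that stretch is not the path's end: its energy stands 10.8 kcal/mol above the minimum at the product end of the path. The step carries a -9.8 kcal/mol reaction energy in electronic energy between the minima at the two ends of the path at B3LYP-D3(BJ)/ma-def2-SVP (with p functions on hydrogen) in a conductor-like polarizable continuum model of acetonitrile.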